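`c1ccc(/[CH:4]=[CH:8]\[O:6][CH2:9][CH:1]=[CH2:2])nc1`

Two bonds carry the step: C4-C2 forms and O6-C9 breaks. The reactant is `c1ccc(/[CH:4]=[CH:8]\[O:6][CH2:9][CH:1]=[CH2:2])nc1`, in which O6 joins the methylene carbon C9 of the allyl group to C8 of the vinyl group, and C4 bears the pyridine ring. The product is `c1ccc([C@@H:4]([CH2:2][CH:1]=[CH2:9])[CH:8]=[O:6])nc1`.

What happens to the bonds in between? Along the chain of reacting atoms, C8-O6 rises to a double bond and C9-C1 rises to a double bond. In turn C4-C8 drops to a single bond and C1-C2 drops to a single bond. C8 and O6 end as the aldehyde group, C9 ends as the terminal methylene of a new allyl group, and C4 becomes a stereocentre that holds the pyridine ring, the aldehyde carbon and C2.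

What shape does the saddle point take? The reacting atoms form a ring of six atoms there, and the calculation finds it as a boat. The saddle point and the minima on both sides were optimised at B3LYP-D3(BJ)/def2-SVP in the gas phase; every other level named below is a single point on those geometries.

How high is the barrier, and what does each level make of it? A convention comes before any energy: unless something else is named, an energy here is an electronic energy at B3LYP-D3(BJ)/def2-SVP in the gas phase, and a barrier is counted from the reactant at its lowest located minimum.

With that settled, on the geometries optimised at B3LYP-D3(BJ)/def2-SVP, the saddle point's and those of the minima on both sides, the barrier in electronic energy above the reactant at its lowest located minimum in the gas phase comes to 28.4 kcal/mol at B3LYP-D3(BJ)/def2-SVP, 35.1 kcal/mol at M06-2X/6-311+G(d,p), 35.9 kcal/mol at M06-2X/6-31G(d) and 36.3 kcal/mol at M06-2X/def2-TZVP.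

What is the energy of the product relative to the reactant? At the geometry's own level the step has a reaction energy of -13.3 kcal/mol in electronic energy between the separate, relaxed molecules of the two sides at B3LYP-D3(BJ)/def2-SVP in the gas phase. With the other functional and its split-valence basis, the computed value is a reaction energy of -14.4 kcal/mol in electronic energy between the separate, relaxed molecules of the two sides at M06-2X/6-31G(d)//B3LYP-D3(BJ)/def2-SVP in the gas phase. Next comes a reaction energy of -15.5 kcal/mol in electronic energy between the separate, relaxed molecules of the two sides at M06-2X/6-311+G(d,p)//B3LYP-D3(BJ)/def2-SVP in the gas phase. The remaining level yields a reaction energy of -13.6 kcal/mol in electronic energy between the separate, relaxed molecules of the two sides at M06-2X/def2-TZVP//B3LYP-D3(BJ)/def2-SVP in the gas phase.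

How large is the distance of each barrier from that of the geometry's own level, and which way does it point? Taking the levels in the same order, set against B3LYP-D3(BJ)/def2-SVP, M06-2X/6-31G(d)//B3LYP-D3(BJ)/def2-SVP raises the barrier, counted from the reactant at its lowest located minimum, by 7.5 kcal/mol, both in electronic energy in the gas phase.

For the second of them, set against B3LYP-D3(BJ)/def2-SVP, M06-2X/6-311+G(d,p)//B3LYP-D3(BJ)/def2-SVP raises the barrier, counted from the reactant at its lowest located minimum, by 6.7 kcal/mol, both in electronic energy in the gas phase.

For the third, set against B3LYP-D3(BJ)/def2-SVP, M06-2X/def2-TZVP//B3LYP-D3(BJ)/def2-SVP raises the barrier, counted from the reactant at its lowest located minimum, by 7.9 kcal/mol, both in electronic energy in the gas phase.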